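Faced with `c12c(Cc3ccccc3)c([c:1](nc2cccc1)[O-:3])N.c1cc(ccc1F)[CH2:4][Br:9]>>Fc1ccc([CH2:4][O:3][c:1]2c(N)c(c3c(n2)cccc3)Cc2ccccc2)cc1.[Br-:9]`, the forecaster reasoned that O3 should attack C4 from the side opposite Br9 and that bromide should leave in the same step. In kind, the step is a displacement of halide from an alkyl halide by an aryloxide. In the drawn reactants the negative charge stands on O3, which is bonded to C1, and C1 is bonded to the ring nitrogen. An amino group stands on the ring carbon next to C1. C4 is the methylene carbon that bears Br9, and the fluorine stands para to C4 on its ring. The bond O3-C4 forms and the bond C4-Br9 breaks.

The forecaster reasoned that the charge on O3 would be shared with the ring nitrogen and the fused ring system. It judged that this oxygen would be softer and less basic than an alkoxide, much like a phenoxide. The forecaster thought that the amino group would raise the reactivity a little. It also thought that a weak internal contact with that group might tie up the oxygen slightly. The forecaster judged that the benzylic carbon would be open to attack, and it expected overlap with the adjoining ring to help at the transition state. Bromide was thought to be a good leaving group. The forecaster argued that the anion lying against the fluorobenzyl bromide would be strongly stabilised, and it concluded that the barrier should be a central one. The forecaster inferred that this barrier would be higher than for a localised alkoxide. The forecaster expected a clearly exothermic step, and it reasoned that the transition state should be somewhat early but fairly central. The carbon-bromine bond should be stretched there, while the forming carbon-oxygen bond should stay long.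

Both energies and geometries stem from the neural network potential OrbMol v2. Throughout, barriers count from the complex of both partners, in gas-phase electronic energy, where nothing else is named. For this step the computation finds a 15.7 kcal/mol barrier. The blind forecast of 8.0 kcal/mol for the barrier lies 7.7 kcal/mol under the calculated value. GFN2-xTB provided both the charges and the Wiberg bond orders. The optimised saddle point carries a bond order of 0.31 for O3-C4 at the transition state, a bond order of 0.45 for C4-Br9 and a bond order of 1.31 for C1-O3. Its geometry has an angle O3-C4-Br9 of 168° in the transition structure. For the bond to bromine, the computed geometries show a C4-Br9 distance of 1.98 Å at the path's start and a C4-Br9 distance of 2.50 Å at the saddle point. The forecast of 2.33 Å for C4-Br9 is 0.17 Å shorter than the calculated value. The bond to oxygen appears with O3-C4 at 1.43 Å at the path's end and an O3-C4 distance of 2.03 Å in the transition state. The guess of 2.03 Å for O3-C4 is exactly the calculated value. The path was followed from a single initial conformer. The potential imitates ωB97M-V with def2-TZVPD.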